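`CC(=O)/[CH:1]=[N+:8](/C)[O-:7].C[C:3](C)=[CH:4][N+](=O)[O-]`

Five atoms make up the ring in which the bonds change here: C1, N8 and O7 on one partner, C3 and C4 on the other. Here is the reaction as drawn: `CC(=O)/[CH:1]=[N+:8](/C)[O-:7].C[C:3](C)=[CH:4][N+](=O)[O-]>>CC(=O)[C@H:1]1[N:8](C)[O:7][C:3](C)(C)[C@@H:4]1[N+](=O)[O-]`. As drawn, from left to right, this step is a 1,3-dipolar cycloaddition of a nitrone to an alkene.

On the left stand two molecules. In one, C1 is double-bonded to N8; C1 also carries an acetyl group and a hydrogen, and N8 carries a methyl group and O7. In the other, C3 is double-bonded to C4; C3 carries two methyl groups, and C4 carries a nitro group and a hydrogen. On the right, the acetyl group still sits on C1, the nitro group on C4 and the two methyl groups on C3. The drawn product has stereocentres at C1 and C4.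

For the bonds, by bond order is meant the Wiberg bond order in the IAO basis. Two bonds form, C1-C4 and O7-C3, and they close the ring. C1-N8 drops to a single bond, and C4-C3 drops to a single bond. Going round the drawn product, the ring reads C1, N8, O7, C3, C4 and back to C1. What a drawing cannot tell a chemist is how high the path climbs and where along it the top lies.

The transition state in the calculation is endo, with the nitro group as the reference group, and s-cis at the carbonyl group on C1.

For the energies, what follows is electronic energy at B3LYP-D3(BJ)/def2-SVP in the gas phase, with each barrier counted from the complex of the two partners, wherever nothing else is named. Look at C1-C4 and O7-C3 along the calculated path: 1% into the stretch of the path in which the bonds change, the electronic energy at B3LYP-D3(BJ)/def2-SVP in the gas phase stands at 5.0 kcal/mol above the complex of the two partners; C1-C4 is 2.83 Å long (bond order 0.03), O7-C3 is 2.45 Å long (0.07).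

Where does the transition state lie? 55% of the stretch of the path in which the bonds change lies before the transition state. How far have the two forming bonds come there? Early or late is judged here by the bond orders: on average the two forming bonds have come 45% of their way at the transition state (early under 40%, late over 60%), which makes it central; the place on the way, in per cent of the stretch, is a second measure. How high is the barrier? It comes out as a 16.7 kcal/mol barrier at B3LYP-D3(BJ)/def2-SVP in the gas phase, in electronic energy, above the complex of the two partners. Beside it stands a 16.6 kcal/mol barrier at ωB97M-V/def2-TZVP//B3LYP-D3(BJ)/def2-SVP in the gas phase, in electronic energy, above the complex of the two partners. For this step, along the path the bonds change in one stage.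

Now take C1-C4 and O7-C3 once more: 96% into the stretch of the path in which the bonds change, the electronic energy at B3LYP-D3(BJ)/def2-SVP in the gas phase stands at 3.3 kcal/mol below the complex of the two partners; C1-C4 is 1.66 Å long (bond order 0.86), O7-C3 is 1.49 Å long (0.88). The path goes on beyond the point at 96% of that stretch: the energy there is still 14.5 kcal/mol above the minimum at the product end of the path. The calculation gives a reaction energy of -17.8 kcal/mol at B3LYP-D3(BJ)/def2-SVP in the gas phase, in electronic energy, between the minima at the two ends of the path. On the same geometries the more reliable ωB97M-V/def2-TZVP gives this step a reaction energy of -27.8 kcal/mol.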